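`C=CC[N:1]=[N+:6]=[N-:3].FC[C:8]#[CH:2]>>C=CC[n:1]1[n:6][n:3][c:8](CF)[cH:2]1`

`C=CC[N:1]=[N+:6]=[N-:3].COCC[C:8]#[CH:2]>>C=CC[n:1]1[n:6][n:3][c:8](CCOC)[cH:2]1`

One class holds both reactions shown: taken from left to right as drawn, either one is a 1,3-dipolar cycloaddition of an azide to an alkyne.

The same azide stands on the left-hand side of the fluoro member and of the methoxymethyl member: a chain of N1, N6 and N3, with an allyl group on N1. Beside it, in each reaction, stands a terminal alkyne, with a hydrogen atom on C2 and a methylene carbon on C8. The right-hand side of each reaction is a single molecule. That molecule contains a five-membered ring of three nitrogen atoms and two carbon atoms. Two bonds are new on the right-hand side: N1-C2 forms and N3-C8 forms, and these two join the azide to the alkyne. No connection between two atoms is gone. The triple bond drawn for C2-C8 on the left-hand side is gone, and a ring bond stands between these atoms on the right-hand side. N1-N6 and N6-N3, drawn as double bonds on the left-hand side, are also ring bonds on the right-hand side. The fluoro member has a fluorine atom on the methylene carbon bonded to C8, and the methoxymethyl member has a methoxymethyl group in that place. On each side of each reaction, that methylene carbon stands between the changed group and C8.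

Neither kind of energy has structures of its own: structures and harmonic frequencies are those of B3LYP-D3(BJ)/def2-SVP; lower means more negative or less positive, and a lower member is named only where the two differ by more than 1.0 kcal/mol; only the kind of energy changes; level and medium stay B3LYP-D3(BJ)/def2-SVP and the gas phase; a reaction energy is, for both members, the difference between the separate, relaxed molecules of the two sides, left-hand side subtracted from right-hand side; free energy is meant at 298.15 K, with each molecule as an ideal gas at 1 atm; a product that is one molecule has less free motion than the two reactants had, and only the free energy counts that loss of entropy.

In electronic energy the fluoro member shows a reaction energy of -77.5 kcal/mol, the methoxymethyl member one of -76.7 kcal/mol: too close to call, the difference being 0.8 kcal/mol.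

The fluoro member has a reaction energy of -59.9 kcal/mol in free energy, the methoxymethyl member one of -58.3 kcal/mol: a difference of 1.6 kcal/mol, and the fluoro member lies lower.

The difference, the methoxymethyl member's reaction energy less the fluoro member's, is itself a reaction energy: that of a formal exchange, the methoxymethyl member's reaction run forwards and the fluoro member's run backwards.

As the kind of energy changes, the fluoro member's reaction energy shifts by +17.6 kcal/mol, the methoxymethyl member's by +18.4 kcal/mol; the difference reads +0.8 kcal/mol in electronic energy and +1.6 kcal/mol in free energy and so changes by 0.8 kcal/mol.

From 327 reactions of this class 420 pairs were formed and counted: a pair's difference changes by a median of 0.4 kcal/mol, against 18.2 kcal/mol for a reaction energy alone, both as sizes; in eight pairs out of ten the change is 0.8 kcal/mol or less; a lower member is named in electronic energy in 264 pairs; in free energy that member stays lower in 225, gives way in none, and the call is too close in 39; the pairs counted for the class include this pair.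

For one more pair from the class, take the difference as it stands in electronic energy and use that value in free energy: eight pairs out of ten stay within 0.8 kcal/mol; in 225 of the 264 ranked pairs the lower member stays the same; a difference changes by 0.4 kcal/mol in the median, a reaction energy on its own shifts by 18.2 kcal/mol: at least twice as much; whether the harmonic treatment is right in itself, these counts do not say.

Held against that rule, this pair's difference changes by 0.8 kcal/mol, within the rule's 0.8 kcal/mol; in electronic energy no lower member can be named, while in free energy the fluoro member lies lower.

How often such an estimate holds was counted on some computed cases of the class; for further cases it may hold less often.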